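Note to self, start from the drawing: `c1ccc([N+:8](=[CH2:2])[O-:4])cc1.c1coc([C:9]#[CH:7])c1>>c1ccc([N:8]2[CH2:2][CH:7]=[C:9](c3ccco3)[O:4]2)cc1`. In the left partner N8 carries a phenyl ring and the formal positive charge, O4 carries the formal negative charge, and C2 is a bare methylene end. In the alkyne C7 is the terminal carbon with one hydrogen, and C9 carries a furyl ring, joined through the ring carbon next to the furan oxygen.

As drawn, from left to right, this step is a 1,3-dipolar cycloaddition of a nitrone to an alkyne.

C2-C7 and O4-C9 are the two new bonds, so a five-membered ring closes through N8, C2, C7, C9 and O4. C2-N8 drops to a single bond and C7-C9 drops to a double bond. The phenyl ring stays on N8 and the furyl ring stays on C9.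

How high is the climb? The forecaster judged nitrones to be moderately reactive partners. It expected alkynes to be somewhat slower than comparable alkenes because the linear triple bond must bend on the way to the transition state. The forecaster reasoned that the phenyl on nitrogen would damp reactivity a little. The forecaster argued that the furyl group would not strongly activate the triple bond.

The forecaster also reasoned that trading the triple bond and the nitrone's double bond for new single bonds and a carbon-carbon double bond should be strongly exothermic. It expected the loss of delocalisation in the nitrone and the five-membered ring to temper that. It expected conjugation of the product's double bond with the furyl ring and the ring oxygen to add stabilisation.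

Now the energies: unless something else is named, an energy here is an electronic energy at ωB97M-V/def2-TZVP on geometries from B3LYP-D3(BJ)/def2-SVP in the gas phase and a barrier is counted from the separated molecules. The calculation puts the step at a barrier of 9.3 kcal/mol above the separated molecules, in electronic energy at ωB97M-V/def2-TZVP//B3LYP-D3(BJ)/def2-SVP in the gas phase. On the height of the climb, the blind forecast of 19.0 kcal/mol for the barrier in electronic energy above the separated molecules at ωB97M-V/def2-TZVP//B3LYP-D3(BJ)/def2-SVP in the gas phase came out 9.7 kcal/mol too high.

Next on the ladder comes a barrier of 10.1 kcal/mol above the separated molecules, in electronic energy with zero-point energy at ωB97M-V/def2-TZVP//B3LYP-D3(BJ)/def2-SVP in the gas phase. Enthalpy gives a barrier of 9.9 kcal/mol above the separated molecules, in enthalpy at ωB97M-V/def2-TZVP//B3LYP-D3(BJ)/def2-SVP in the gas phase.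

The free energy of activation is the gap in free energy between the transition state and the starting point of the count, the quantity a rate depends on. The first value to note is a barrier of 22.3 kcal/mol above the separated molecules, in free energy (harmonic, 1 atm) at ωB97M-V/def2-TZVP//B3LYP-D3(BJ)/def2-SVP in the gas phase. Changing the treatment of the low modes gives a barrier of 23.6 kcal/mol above the separated molecules, in free energy (low modes after Grimme, 1 atm) at ωB97M-V/def2-TZVP//B3LYP-D3(BJ)/def2-SVP in the gas phase. Changing the standard state instead gives a barrier of 20.4 kcal/mol above the separated molecules, in free energy (harmonic, 1 M) at ωB97M-V/def2-TZVP//B3LYP-D3(BJ)/def2-SVP in the gas phase. With both changes the value is a barrier of 21.7 kcal/mol above the separated molecules, in free energy (low modes after Grimme, 1 M) at ωB97M-V/def2-TZVP//B3LYP-D3(BJ)/def2-SVP in the gas phase.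

All of these count from the separated molecules. The second starting point is the complex, and from it the calculation has a barrier of 13.2 kcal/mol above the complex of the two partners, in electronic energy at ωB97M-V/def2-TZVP//B3LYP-D3(BJ)/def2-SVP in the gas phase. The same complex, taken in free energy, gives a barrier of 15.8 kcal/mol above the complex of the two partners, in free energy (harmonic, 1 M) at ωB97M-V/def2-TZVP//B3LYP-D3(BJ)/def2-SVP in the gas phase.

Now where the step leads. The path shows a -48.3 kcal/mol reaction energy between the minima at the two ends of the path, in electronic energy at B3LYP-D3(BJ)/def2-SVP in the gas phase. Next comes a -50.3 kcal/mol reaction energy between the minima at the two ends of the path, in electronic energy at ωB97M-V/def2-TZVP//B3LYP-D3(BJ)/def2-SVP in the gas phase. The whole step comes to a -55.1 kcal/mol reaction energy between the separate, relaxed molecules of the two sides, in electronic energy at ωB97M-V/def2-TZVP//B3LYP-D3(BJ)/def2-SVP in the gas phase. The blind forecast of -41.0 kcal/mol for the reaction energy in electronic energy between the separate, relaxed molecules of the two sides at ωB97M-V/def2-TZVP//B3LYP-D3(BJ)/def2-SVP in the gas phase came out 14.1 kcal/mol too high.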